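`C/[N:1]=[CH:4]/[CH:2]=[C:9](/CC#N)[O:3][C:7](C)=O`

Two bonds carry this step, N1-C7 and O3-C7, and you can read both off the labelled reaction: `C/[N:1]=[CH:4]/[CH:2]=[C:9](/CC#N)[O:3][C:7](C)=O>>C[N:1](/[CH:4]=[CH:2]\[C:9](CC#N)=[O:3])[C:7](C)=O`. As drawn, from left to right, this step is a 1,5-shift of an acyl group from oxygen to nitrogen. What do you have on the left? One open-chain molecule, an imine at N1 and an enol ester at O3, linked through C4 and C2. And on the right? Again one open-chain molecule, now an amide at N1 and a ketone at C9, linked through those two carbons. Which bond is new on the product side? N1-C7, which joins the nitrogen to the acetyl carbon. Which bond is gone? O3-C7, which tied that carbon to the enol oxygen. What of the atoms between N1 and O3? N1-C4 drops to a single bond, C4-C2 rises to a double bond, C2-C9 drops to a single bond, and C9-O3 rises to a double bond. And what sits at these atoms? N1 carries a methyl group, C9 carries a cyanomethyl group, and C4 and C2 each carry one hydrogen. The acetyl carbon C7 carries a methyl group and its carbonyl oxygen. Energies, geometries and harmonic frequencies alike come from B3LYP-D3(BJ)/def2-SVP, gas phase; in this class one molecule becomes another; each reaction energy is the difference between the reactant and the product, each at its lowest located minimum: what the product side has, less what the reactant side has. The correction of this step is +1.2 kcal/mol: its reaction energy is -12.5 kcal/mol in electronic energy and -11.3 kcal/mol with zero-point energy. Every vibration keeps some energy even at absolute zero, its zero-point energy; as many molecules leave as entered, and what changes is how stiff the vibrations are. Whatever the class, over 14,077 computed steps in which one molecule becomes another, the largest with 26 non-hydrogen atoms, 0.0 kcal/mol is the median correction, and from -0.9 kcal/mol to +1.8 kcal/mol lie four in five; without a class to go by, the estimate is the electronic reaction energy itself, give or take 1.8 kcal/mol. In this class by itself 156 steps are counted: a median correction of +0.8 kcal/mol, with four in five from +0.3 kcal/mol to +1.3 kcal/mol; this step lies inside that range. Knowing the class sharpens the estimate: add 0.8 kcal/mol to the electronic reaction energy of a further step to reach the one with zero-point energy, margin 0.5 kcal/mol, that range's farthest reach from its median; such a margin covers the correction alone and says nothing of how accurate either reaction energy is. On this step the coarser rule adds nothing: -12.5 kcal/mol against -11.3 kcal/mol computed, 1.2 kcal/mol apart, inside the coarser rule's margin of 1.8 kcal/mol. The class's rule yields -12.5 kcal/mol plus 0.8 kcal/mol, that is -11.7 kcal/mol, and leaves 0.4 kcal/mol to the computed -11.3 kcal/mol: inside the class's margin of 0.5 kcal/mol; on this step the class's rule is the closer of the two.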